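I start with what is drawn. In `CC(=O)[C:5]#[N+:7][O-:6]` an acetyl group sits on C5, and C5 is tied to N7, which carries O6. In `C[C:4]#[C:8]CO` a methyl group sits on C4 and a hydroxymethyl group on C8. C5-C4 forms and O6-C8 forms, so a ring closes. The product is `CC(=O)[c:5]1[n:7][o:6][c:8](CO)[c:4]1C`.

What would I expect with no computer at hand? The forecaster reasoned that the acetyl group pulls electron density out of the nitrile oxide, so that this partner should act as the electrophile. It judged that methyl and hydroxymethyl would do little to activate the alkyne. With both alkyne ends substituted, the approach should cost something. The forecaster concluded that the barrier would be moderate. For the reaction energy the forecaster argued that two pi bonds would be traded for two sigma bonds. It thought that the new ring would add stabilisation on top.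

Now I need an energy, and a convention: energies are given in electronic energy at ωB97M-V/def2-TZVP//B3LYP-D3(BJ)/def2-SVP in the gas phase, unless something else is named, and a barrier is counted from the separated molecules. At the saddle point, where the reacting atoms form a ring of five, I get a 12.0 kcal/mol barrier in electronic energy above the separated molecules at ωB97M-V/def2-TZVP//B3LYP-D3(BJ)/def2-SVP in the gas phase. On the height of the climb, the blind forecast of 15.0 kcal/mol for the barrier in electronic energy above the separated molecules at ωB97M-V/def2-TZVP//B3LYP-D3(BJ)/def2-SVP in the gas phase came out 3.0 kcal/mol too high. The whole step comes with a reaction energy of -87.0 kcal/mol in electronic energy between the separate, relaxed molecules of the two sides at ωB97M-V/def2-TZVP//B3LYP-D3(BJ)/def2-SVP in the gas phase. The blind forecast of -62.0 kcal/mol for the reaction energy in electronic energy between the separate, relaxed molecules of the two sides at ωB97M-V/def2-TZVP//B3LYP-D3(BJ)/def2-SVP in the gas phase came out 25.0 kcal/mol too high.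

Next, the kind of energy. Zero-point energy is the vibrational energy that a molecule keeps even in its lowest state. With it included I find a 13.0 kcal/mol barrier in electronic energy with zero-point energy above the separated molecules at ωB97M-V/def2-TZVP//B3LYP-D3(BJ)/def2-SVP in the gas phase. The enthalpy version is a 12.4 kcal/mol barrier in enthalpy above the separated molecules at ωB97M-V/def2-TZVP//B3LYP-D3(BJ)/def2-SVP in the gas phase. Then comes a 26.3 kcal/mol barrier in free energy (harmonic, 1 atm) above the separated molecules at ωB97M-V/def2-TZVP//B3LYP-D3(BJ)/def2-SVP in the gas phase. Treating the low modes differently leaves me with a 26.5 kcal/mol barrier in free energy (low modes after Grimme, 1 atm) above the separated molecules at ωB97M-V/def2-TZVP//B3LYP-D3(BJ)/def2-SVP in the gas phase. Changing the standard state yields a 24.7 kcal/mol barrier in free energy (low modes after Grimme, 1 M) above the separated molecules at ωB97M-V/def2-TZVP//B3LYP-D3(BJ)/def2-SVP in the gas phase.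

Now the starting point of the count. The two partners can form a complex, and from there the same saddle point stands as an 18.1 kcal/mol barrier in electronic energy above the complex of the two partners at ωB97M-V/def2-TZVP//B3LYP-D3(BJ)/def2-SVP in the gas phase.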